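`C[S@:6](=[O:9])[CH2:8][CH2:4]c1cccc(F)c1>>C[S:6][OH:9].Fc1cccc([CH:4]=[CH2:8])c1`

`C[S@@:6](=[O:9])[CH2:8][CH2:4]C=O>>C[S:6][OH:9].O=C[CH:4]=[CH2:8]`

Taken from left to right as drawn, the one reaction is a sulfoxide syn elimination and so is the other.

The single change between the two structures is the group on C4: the 3-fluorophenyl member has a 3-fluorophenyl ring there, the formyl member a formyl group. The left-hand side of each reaction is one molecule, a sulfoxide in which S6 carries a methyl group and O9 and is bonded to C8, a methylene carbon. C8 is bonded to C4, and C4 carries H4 and the changed group. The right-hand side is two molecules. One has the same structure in both members: S6 with its methyl group, bonded to O9, with the former H4 on O9. The other is an alkene made up of C4, C8 and the changed group. The right-hand side has the new bond H4-O9, C4-C8 rises to a double bond, and S6-O9 drops to a single bond. H4-C4 and C8-S6 are gone. On both sides the changed group is bonded directly to C4, an atom whose bonds change, through a ring carbon in the 3-fluorophenyl member and through the formyl carbon in the formyl member. The ring's fluorine atom and the formyl oxygen atom stand further off.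

One definition serves both members: right-hand side less left-hand side, taken between the separate, relaxed molecules of the two sides; a difference of 1.0 kcal/mol or less is too close to call; above that, the lower reaction energy is the more negative or less positive one; reactants and products keep the structures optimised at B3LYP-D3(BJ)/def2-SVP, where their harmonic frequencies are computed as well; neither the level nor the medium changes: each number is a reaction energy at B3LYP-D3(BJ)/def2-SVP in the gas phase; in the free energies the temperature is 298.15 K and each molecule is an ideal gas at 1 atm; two product molecules have more free motion than the one reactant had, and only the free energy counts that gain of entropy.

In electronic energy, 10.8 kcal/mol is computed as the reaction energy of the 3-fluorophenyl member, 11.4 kcal/mol as that of the formyl member, 0.6 kcal/mol from each other: no lower member is named.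

In free energy the 3-fluorophenyl member shows a reaction energy of -4.8 kcal/mol, the formyl member one of -3.1 kcal/mol; the 3-fluorophenyl member's reaction energy is the lower of the two, by 1.7 kcal/mol.

The difference, the formyl member's reaction energy less the 3-fluorophenyl member's, is what a formal exchange would cost or give: the formyl member's reaction forwards together with the 3-fluorophenyl member's backwards.

From electronic energy to free energy, -15.6 kcal/mol is the shift of the 3-fluorophenyl member's reaction energy and -14.5 kcal/mol that of the formyl member's; the difference was +0.6 kcal/mol and becomes +1.7 kcal/mol: a change of 1.1 kcal/mol.

For 74 pairs from 69 reactions of the class, one reaction energy shifts by 15.5 kcal/mol and a pair's difference by 0.8 kcal/mol (median sizes); in eight pairs out of ten the difference changes by 1.5 kcal/mol at most; ranking is possible in electronic energy for 47 pairs: in free energy the ranking comes out the same in 40, opposite in none, too close to call in 7; this pair was itself counted.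

On a further pair from this class, take the difference as it stands in electronic energy and use that value in free energy: eight pairs out of ten stay within 1.5 kcal/mol; in 40 of the 47 ranked pairs the lower member stays the same; one reaction energy alone shifts by 15.5 kcal/mol in the median, at least double the 0.8 kcal/mol of a difference; what is measured is the change of the kind of energy, not the error of the harmonic treatment.

Carried over unchanged, this pair's difference would be off by 1.1 kcal/mol, within the 1.5 kcal/mol allowed; no ranking can be given in electronic energy; in free energy the 3-fluorophenyl member is the lower.

How often such an estimate holds was counted on some computed cases of the class; for further cases it may hold less often.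

With the geometries unchanged, a better level, ωB97M-V/def2-TZVP, gives electronic reaction energies of +18.0 kcal/mol for the 3-fluorophenyl member and +17.4 kcal/mol for the formyl member. In free energy, by the same corrections as above, they become +2.4 kcal/mol for the 3-fluorophenyl member and +2.9 kcal/mol for the formyl member, so there the two reaction energies are too close to rank. In free energy each step is therefore uphill, not downhill.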